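Here is the step on our board: `[Pd+:2](<-[OH:6][B-:1]([c:3]1cccs1)(O)O)([c:4]1nc2c(nc1C#Cc1cc(OC)ccc1)nccc2)<-[P:5](C1CCCCC1)(C1CCCCC1)C1CCCCC1>>[Pd:2]([c:3]1sccc1)([c:4]1c(nc2c(cccn2)n1)C#Cc1cccc(OC)c1)(<-[P:5](C1CCCCC1)(C1CCCCC1)C1CCCCC1)<-[OH:6][B:1](O)O`

We begin at the far end, at the methoxy group on the benzene ring. From that ring we follow the alkyne to the fused pyridopyrazine, a pyrazine ring sharing an edge with a pyridine ring. The alkyne sits on one pyrazine carbon, and its neighbour, C4, is bonded to the metal. We have arrived at Pd2, drawn with a positive charge. Pd2 carries tricyclohexylphosphine through P5. The remaining donor is O6, a hydroxyl oxygen that gives both electrons to Pd2 and is bonded to B1. That boron bears a negative charge and holds two further hydroxyl groups and a thiophene ring, attached through C3, the ring carbon beside sulfur. In the end structure, B1 holds its three oxygens alone, both charges are gone, and the thiophene ring sits on Pd2. The step is an aryl transfer from boron to palladium (a transmetalation). We write down the bond changes at once. Pd2-C3 forms and C3-B1 breaks. OrbMol v2 (a neural network potential) provided geometries and energies.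

The drawing leaves us several questions. Where is C3 before anything happens? C3 already touches Pd2 at the start, though the drawing shows no bond between the two. How does that contact tighten as the ring crosses over? At the top of the barrier Pd2-C3 comes to 2.13 Å; it is 2.31 Å in the starting form and 2.03 Å in the final form. The angle Pd2-C3-B1 is 86° in the starting form and 80° at the top of the barrier. How far has boron let go of the ring at the saddle? In the starting form C3-B1 is 1.66 Å, at the top of the barrier 2.00 Å. The total of the angles between the oxygens at B1 moves from 330° through 342° at the top of the barrier to 360°. And how does the metal arrange its neighbours as the new bond forms? At the top of the barrier the four atoms on Pd2 pair off, C3 across from P5 and O6 across from C4. In the starting form the angle C4-Pd2-O6 is 171°, at the top of the barrier 167°, in the final form 166°. What happens to the phosphine along the way? Pd2-P5 measures 2.35 Å at the top of the barrier, against 2.31 Å in the starting form and 2.40 Å in the final form. The potential imitates ωB97M-V with def2-TZVPD.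

Now we turn to the question of cost. What does the crossing demand? Barriers count from the starting form, in gas-phase electronic energy, except where stated. The thiophene ring needs a climb of 8.0 kcal/mol in electronic energy to the saddle point, and the same crossing carries a free energy barrier of 7.2 kcal/mol at 298 K (low modes after Grimme). The barrier comes from a single starting conformer. From the other side, the final form faces 11.7 kcal/mol in electronic energy for the reverse step. The step ends 3.7 kcal/mol below its start in electronic energy. In free energy at 298 K the end lies at -5.1 kcal/mol against the start. Only this step of the coupling was computed, starting from the bound boronate.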